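`COc1cccc([C:1]#[N+:3][O-:4])c1.C1[CH:2]=[CH:8]1`

The ring in which the bonds change has five atoms: C1, N3 and O4 of one partner, C2 and C8 of the other. The case under discussion is the addition of `COc1cccc([C:1]#[N+:3][O-:4])c1` to `C1[CH:2]=[CH:8]1`, which gives `COc1cccc([C:1]2=[N:3][O:4][C@@H:8]3C[C@H:2]23)c1`. In the nitrile oxide as drawn, C1 carries the methoxy-substituted aryl group and is joined to N3 by a triple bond. N3 bears a formal positive charge and O4 a formal negative one. In the three-membered carbocycle, C2 and C8 are the two ends of the double bond, and a methylene group bridges them.

Reading reactants against product fixes what has to happen. C1-C2 forms, and O4-C8 forms. The C1-N3 bond drops to a double bond, and C2-C8 drops to a single bond. The product as drawn holds a new five-membered heterocycle joined edge to edge with the three-membered ring, which remains intact. The aryl group and its methoxy substituent take no part in the bond changes.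

The drawn structures leave several questions open. Where along the path does the transition state lie? How high is it? How far have C1-C2 and O4-C8 each come at that point, and at what stage does each reach the midpoint of its change? Does the path pass through anything other than a single climb and descent?

Some conventions are needed for what follows: the bond orders are of Wiberg's kind, in the IAO basis and the charges are IAO charges. For the energies, the level is B3LYP-D3(BJ)/def2-SVP in the gas phase and the energies are given in electronic energy, unless something else is named; a barrier is counted from the complex of the two partners.

On the overall form of the profile, the path has a single stage. As to the location of the saddle point, judged by how far the bond changes have come, the transition state is early. The quantities to examine there are the two contacts between the partners, carbon to carbon and oxygen to carbon, and the energy that goes with them: at 24% of the stretch of the path in which the bonds change the electronic energy at B3LYP-D3(BJ)/def2-SVP in the gas phase is 10.3 kcal/mol above the complex of the two partners, with C1-C2 at 2.27 Å (bond order 0.24), O4-C8 at 2.42 Å (0.18). This point is the top of the profile, and the calculation accordingly reports a barrier in electronic energy above the complex of the two partners at B3LYP-D3(BJ)/def2-SVP in the gas phase that comes to 10.3 kcal/mol. A single-point evaluation on the same geometries returns a barrier in electronic energy above the complex of the two partners at ωB97M-V/def2-TZVP//B3LYP-D3(BJ)/def2-SVP in the gas phase that comes to 13.1 kcal/mol.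

The question of the midpoints is treated bond by bond. For the carbon-carbon contact, C1-C2 reaches half of its change at 41% of the stretch of the path in which the bonds change. For the oxygen-carbon contact, O4-C8 reaches half of its change at 52% of that stretch. These two positions are all that is shown on this matter, and no further reading is attached to them.

What remains is the product side of the profile. The features worth inspecting there are again the two new bonds of the heterocycle, their lengths and bond orders, and the energy relative to the complex. In the computed path, at 74% of the stretch of the path in which the bonds change the electronic energy at B3LYP-D3(BJ)/def2-SVP in the gas phase is 27.7 kcal/mol below the complex of the two partners, with C1-C2 at 1.65 Å (bond order 0.91), O4-C8 at 1.92 Å (0.69).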